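`C[C:2]1=[CH:11][CH2:9][CH:10]=[C:3](C(F)(F)F)[CH2:5]1`

H9-H5 has to form, and H9-C9 and C5-H5 have to break, in this step: `C[C:2]1=[CH:11][CH2:9][CH:10]=[C:3](C(F)(F)F)[CH2:5]1>>C[c:2]1[cH:11][cH:9][cH:10][c:3](C(F)(F)F)[cH:5]1.[H][H]`. As drawn, from left to right, this step is a loss of dihydrogen from a cyclohexa-1,4-diene to an arene.

Let me read the reactant. It is a six-membered carbon ring. I walk round it by label: C2, C11, C9, C10, C3, C5, and back to C2. C2 carries the methyl group. C3 carries the trifluoromethyl group. C5 is bonded to both of them. The drawn double bonds are C11-C2 and C3-C10. That leaves C9 and C5 as the two methylene carbons of the ring. They stand opposite each other. C11 and C10 are the ring neighbours of C9, and each of them holds one hydrogen. H9 is bonded to C9 and H5 is bonded to C5. So the two hydrogens that must meet are drawn on different carbons. The products are `C[c:2]1[cH:11][cH:9][cH:10][c:3](C(F)(F)F)[cH:5]1` and `[H][H]`. The ring keeps all six carbons and both of its groups. Only H9 and H5 leave it.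

I set my terms now. The level is B3LYP-D3(BJ)/def2-SVP in the gas phase and the energies are given in electronic energy, unless something else is named; a barrier is counted from the minimum at the reactant end of the path. Charges are IAO charges and bond orders are Wiberg bond orders in the IAO basis.

Now I walk the path from the reactant end. I keep my eyes on H9 and H5. Where does the transition state lie? The transition state lies at 36% of the stretch of the path in which the bonds change. I read H9-H5, H9-C9 and C5-H5 at that place. 36% into the stretch of the path in which the bonds change, the electronic energy at B3LYP-D3(BJ)/def2-SVP in the gas phase stands at 48.0 kcal/mol above the minimum at the reactant end of the path; H9-H5 is 1.02 Å long (bond order 0.43), H9-C9 is 1.51 Å long (0.45), C5-H5 is 1.50 Å long (0.46). The calculation puts the climb at a barrier of 48.0 kcal/mol in electronic energy above the minimum at the reactant end of the path at B3LYP-D3(BJ)/def2-SVP in the gas phase, and right beside it stands a barrier of 51.6 kcal/mol in electronic energy above the minimum at the reactant end of the path at ωB97M-V/def2-TZVP//B3LYP-D3(BJ)/def2-SVP in the gas phase.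

Now the two breaking bonds. Do H9-C9 and C5-H5 change together or one after the other? Along the path H9-C9 and C5-H5 change together. I commit to that and move on. At the transition state itself, which of the two has come further? H9-C9 and C5-H5 are about equally far along at the transition state. How far have the bond changes come overall? Judged by how far the bond changes have come at the transition state, 48% on average (under 40% early, over 60% late), the transition state is central; the per cent of the stretch says where it lies on the way, which is another measure. Along the path the bonds change in one stage.

I move on along the path. I look at H9-H5 once more, then at H9-C9 and C5-H5. 96% into the stretch of the path in which the bonds change, the electronic energy at B3LYP-D3(BJ)/def2-SVP in the gas phase stands at 24.6 kcal/mol above the minimum at the reactant end of the path; H9-H5 is 0.77 Å long (bond order 0.93), H9-C9 is 2.11 Å long (0.05), C5-H5 is 2.09 Å long (0.05). At 96% of that stretch the path is not yet at its end: the energy there lies 24.2 kcal/mol above the minimum at the product end of the path. For the step as drawn I have a reaction energy of 0.4 kcal/mol in electronic energy between the minima at the two ends of the path at B3LYP-D3(BJ)/def2-SVP in the gas phase.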